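`N#CC[C:9]1=[CH:7][C@@H:4](c2ccccc2)[N:3]=[N:5][CH2:8]1`

The bonds to account for are C4-N3 and C8-N5, in this reaction: `N#CC[C:9]1=[CH:7][C@@H:4](c2ccccc2)[N:3]=[N:5][CH2:8]1>>N#CC[C:9](/[CH:7]=[CH:4]\c1ccccc1)=[CH2:8].[N:3]#[N:5]`. The step drawn here, read from left to right, is a retro-Diels-Alder loss of dinitrogen from a 3,6-dihydropyridazine to a diene. The reactant is a six-membered ring. N3 and N5 stand next to each other in it, joined by a double bond, with N3 attached to C4 and N5 attached to C8. C4 carries a phenyl group and one hydrogen, and it is the one stereocentre of the molecule as drawn. C8 is a methylene carbon with two hydrogens. C9 carries the cyanomethyl group and no hydrogen, C7 carries one hydrogen, and these two share the carbon-carbon double bond of the ring. On the way to the products, C4-N3 and C8-N5 break, which releases N3 and N5 as dinitrogen, and N5-N3 becomes a triple bond. Between atoms that start apart, the drawing makes no new bond. C4-C7 rises to a double bond, C9-C8 rises to a double bond, and C7-C9 drops to a single bond. The product is an open-chain diene, with C8 as its terminal methylene carbon and C4 as the alkene carbon that bears the phenyl group and one hydrogen. As drawn, the phenyl group and C9 stand cis across C4-C7. A solvent model enters by single points alone, on the geometries optimised in the gas phase; every barrier here is an electronic energy at B3LYP-D3(BJ)/def2-SVP; the zero of every barrier is the reactant at its lowest located minimum. This step has a barrier of 12.2 kcal/mol in a conductor-like polarizable continuum model of acetonitrile and one of 12.9 kcal/mol in the SMD (solvation model based on density) continuum model of acetonitrile: a change of +0.7 kcal/mol. Looking at all 345 counted steps of this class, this change of model moves the barrier by +0.7 kcal/mol in the median; +0.5 kcal/mol to +0.9 kcal/mol covers eight of ten steps; this step is one of the counted; it lies within that span. If a further step of this class is in question, the class's rule gives that step's barrier in the SMD model of acetonitrile as the one in the conductor-like model of acetonitrile plus 0.7 kcal/mol, plus or minus 0.2 kcal/mol, the farthest that the span runs from its median; the margin is on the shift alone, not on how true either model is. Put to this step, the rule gives 12.2 kcal/mol plus 0.7 kcal/mol, or 12.9 kcal/mol: to the tenth the barrier computed in the SMD model of acetonitrile; the barrier in the conductor-like model of acetonitrile, left as it is, lies 0.7 kcal/mol from the value computed in the SMD model of acetonitrile.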